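In `C[CH2:9][C:5]Cl>>C/[CH:9]=[CH:5]\Cl` the bond H9-C5 has to be made and the bond H9-C9 has to be broken. As drawn, from left to right, this step is a 1,2-shift of hydrogen in a singlet carbene. The reactant is a neutral chain of three carbon atoms that ends in a carbene centre. That centre is C5, which as drawn carries two bonds, a single bond to chlorine and a single bond to C9, along with two nonbonding electrons and no hydrogen. C9 is a methylene carbon with four single bonds: to C5, to the methyl group, to H9 and to one further hydrogen. The chlorine thus stands on the carbene carbon itself, and the methyl group stands on the neighbouring carbon, the one that gives up a hydrogen. H9 has C9 as its partner in the reactant and C5 as its partner in the product. These two carbons are directly bonded, so three atoms carry all the changes: H9, C5 and C9. The C9-C5 bond, single as drawn in the reactant, rises to a double bond. The methyl group, the further hydrogen on C9 and the chlorine on C5 keep their bonds, so the reactant and the product are isomers, each with three carbons, one chlorine and five hydrogens. Both structures are drawn without formal charges. The product is a chloroalkene whose new double bond joins C9 and C5; C5 now bears the former H9 and chlorine, C9 bears the further hydrogen and the methyl group, and the drawing places methyl and chlorine cis across that bond. B3LYP-D3(BJ)/def2-SVP for energies, geometries and harmonic frequencies alike, an ideal gas at 298.15 K and 1 atm; in this class one molecule passes through the saddle point, and barriers count from the reactant at its lowest located minimum. Added here are the changes in zero-point energy and thermal enthalpy and the entropy term, which is minus the temperature times the change in entropy. The barrier goes from 8.5 kcal/mol in electronic energy to 7.0 kcal/mol in free energy: by -1.5 kcal/mol. Over 117 counted reactions of the class: a median of -1.6 kcal/mol, -2.6 kcal/mol to -0.8 kcal/mol for four in five; here it lies inside that range. For a further reaction of the class: its electronic barrier less 1.6 kcal/mol, margin 1.0 kcal/mol: enough in at least four of five counted reactions. What the median correction gives here, 6.9 kcal/mol, misses the computed 7.0 kcal/mol by 0.1 kcal/mol: inside the margin.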